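`C[N+:2](C)([O-:3])[CH2:4][C:5]#[C:9]c1ccoc1`

C9-O3 and C4-N2: which is made and which is broken in `C[N+:2](C)([O-:3])[CH2:4][C:5]#[C:9]c1ccoc1>>C[N:2](C)[O:3][C:9](c1ccoc1)=[C:5]=[CH2:4]`?

As drawn, from left to right, this step is a [2,3] shift of propargylamine N-oxides to O-allenyl hydroxylamines.

What does the reactant carry at these atoms? In `C[N+:2](C)([O-:3])[CH2:4][C:5]#[C:9]c1ccoc1`, N2 bears a formal positive charge and two methyl groups. O3 is bonded to N2 and bears a formal negative charge. The remaining group on N2 starts at the methylene carbon C4, which is joined to C5, one end of a carbon-carbon triple bond. C9, the other end of that triple bond, bears a furan ring, a ring of five atoms with one oxygen, through a ring carbon that is not next to the ring oxygen.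

Which bonds change? C9-O3 forms, joining the oxygen on N2 to the alkyne carbon that bears the furan ring. C4-N2 breaks. C5-C4 rises to a double bond, and C9-C5 drops to a double bond.

What is new in the product? In `[CH2:4]=[C:5]=[C:9]([O:3][N:2](C)C)c1ccoc1` the formal charges are gone, N2 is neutral, and an allene runs from the methylene end C4 to C9, which now bears O3 and the furan ring.

In this class one molecule passes through the saddle point; its barriers here are measured from the reactant at its lowest located minimum, at B3LYP-D3(BJ)/def2-SVP, gas phase, on that level's own geometries and harmonic frequencies. Vibrations keep half a quantum each even at absolute zero: the zero-point energy; its change on the way to the saddle point goes into the barrier. The electronic barrier of this step, 13.2 kcal/mol, becomes 11.4 kcal/mol with zero-point energy: the correction amounts to -1.8 kcal/mol. In the 36 steps counted for this class the median correction is -1.7 kcal/mol, four in five from -1.8 kcal/mol to -1.6 kcal/mol; this step's correction lies at the lower end of that range. For a further step of the class: its electronic barrier less 1.7 kcal/mol, margin 0.1 kcal/mol: enough in at least four of five counted steps. What the median correction gives here, 11.5 kcal/mol, misses the computed 11.4 kcal/mol by 0.1 kcal/mol: inside the margin. With the geometries unchanged, a better level, ωB97M-V/def2-TZVP, gives this step an electronic barrier of 22.9 kcal/mol.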